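`O=[C:1](NCCCc1ccccc1)[C@H:5]1[CH2:4][CH2:8][C@@H:7]([C:3](=O)O)[CH2:2][CH2:6]1`

The ring C7-C2-C6-C5-C4-C8 is the part that moves, and it holds the whole answer to your question of what this molecule does here. Look at the drawing: `O=[C:1](NCCCc1ccccc1)[C@H:5]1[CH2:4][CH2:8][C@@H:7]([C:3](=O)O)[CH2:2][CH2:6]1`

No bond forms or breaks: this is a cyclohexane ring passing out of its chair. Every atom of that ring is carbon, and C2, C6, C4 and C8 are plain methylene groups that carry nothing else. The neural network potential OrbMol v2 gave both energies and geometries. The ring bears its groups at C5 and C7, which face each other across it, with C2 and C6 along the path between them on the side opposite C4 and C8. C7 holds C3, the carbon of a carboxylic acid. C5 holds C1, the carbonyl carbon of an amide, and the amide nitrogen runs out through a chain of methylene groups to a phenyl ring. That chain and its phenyl ring lie outside the moving part. The drawing fixes which face of the ring each group takes at C5 and C7, yet it leaves the fold of the ring open.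

That leaves some questions. How do the groups on C5 and C7 stand at the start? Where does the ring go from there? How far does it pucker along the way? How high is the barrier, and where does the step end?

In the chair, C3 on C7 is equatorial and C1 on C5 is axial. The path starts from this chair, which need not be the lower one. The two minima are a chair and a twist-boat. The total pucker of the ring is 0.57 Å in the chair, 0.58 Å at the top of the barrier and 0.80 Å in the twist-boat.

Keep in mind where these figures come from. The potential approximates ωB97M-V/def2-TZVPD. Now turn to the energies, all read on a single scale. The zero is the starting minimum, in gas-phase electronic energy. The ring crosses a saddle point 10.3 kcal/mol above the start. One initial conformer lies behind the barrier. The step ends 4.4 kcal/mol above its start. The twist-boat then faces 5.9 kcal/mol for the reverse step. Does the ring carry on to the other chair here? The step ends before the inverted chair, which was not calculated.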